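`[CH2:3]=[N+:2]([O-:1])c1ccccc1` is the molecule that all six members share. N2 carries a positive formal charge and has three neighbours: O1, which carries a negative formal charge, the methylene carbon C3, and a phenyl ring. Its partner in the isopropyl member is `[CH:7]#[C:8]C(C)C`: a triple bond joins C7, which bears one hydrogen, to C8, which bears the isopropyl group. The reaction as drawn for that member is `c1ccc([N+:2](=[CH2:3])[O-:1])cc1.CC(C)[C:8]#[CH:7]>>CC(C)[C:8]1=[CH:7][CH2:3][N:2](c2ccccc2)[O:1]1`.

What must happen at the reacting atoms can be read from that drawing, and it is the same for every member. C3-C7 forms and O1-C8 forms, in the same step, and the reacting atoms make a ring of five atoms at the transition state: O1, N2, C3, C7 and C8. C3-N2 drops to a single bond and C7-C8 drops to a double bond. O1 stays bonded to N2, and the product as drawn has no formal charges. In the product, the phenyl ring is still on N2, C3 is a methylene carbon between N2 and C7, and C8 is a ring atom between O1 and C7 that still holds its group.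

What differs from member to member? Only the group on C8, and that group is bonded directly to a reacting atom. C7, next to it, bears its hydrogen in every member. Beside the isopropyl partner stand `C#Cc1cccs1` (2-thienyl), `C#Cc1ccc(F)cc1` (4-fluorophenyl), `C#CB(OC)OC` (dimethoxyboryl), `C#Cc1cccnc1` (3-pyridyl) and `C#Cc1ccccn1` (2-pyridyl).

How do these groups sort as drawn? The atom bonded to C8 gives three kinds. In the isopropyl member it is a carbon with four single bonds, carrying two methyl groups and a hydrogen. In the dimethoxyboryl member it is boron, with two methoxy groups on it. In the other four it is a carbon of a ring: a ring of five atoms in the 2-thienyl member, a ring of six atoms in the 4-fluorophenyl, 3-pyridyl and 2-pyridyl members. Among these four, the place of the other ring atom differs. In the 2-thienyl member, sulfur is bonded directly to the ring carbon that holds C8. In the 2-pyridyl member, nitrogen stands in that same place, and in the 3-pyridyl member one ring carbon lies between the two. The 4-fluorophenyl ring holds carbon atoms only, with fluorine on the ring carbon opposite the one that holds C8.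

Three questions now stand open. Does boron on C8 give a barrier apart from the carbon groups? Does the place of the nitrogen in the two pyridyl rings change the barrier? And what else changes from member to member along with it?

The barriers come next. The setting, unless another is named: electronic energy, ωB97M-V/def2-TZVP//B3LYP-D3(BJ)/def2-SVP, the gas phase, with a barrier measured from the separated molecules. Among the six computed values, the highest barriers in electronic energy above the separated molecules at ωB97M-V/def2-TZVP//B3LYP-D3(BJ)/def2-SVP in the gas phase in the series are about the same: 10.5 kcal/mol for the isopropyl member and 10.4 kcal/mol for the 2-thienyl member. The ring that carries fluorine comes with a 9.1 kcal/mol barrier in electronic energy above the separated molecules at ωB97M-V/def2-TZVP//B3LYP-D3(BJ)/def2-SVP in the gas phase for the 4-fluorophenyl member. For the group with boron on C8, the lowest barrier in electronic energy above the separated molecules at ωB97M-V/def2-TZVP//B3LYP-D3(BJ)/def2-SVP in the gas phase in the series is 5.1 kcal/mol, for the dimethoxyboryl member. For the two rings with nitrogen, the barrier in electronic energy above the separated molecules at ωB97M-V/def2-TZVP//B3LYP-D3(BJ)/def2-SVP in the gas phase for the 3-pyridyl member, 8.5 kcal/mol, and that for the 2-pyridyl member, 7.9 kcal/mol, are about the same.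

Now the bonds themselves. By bond order is meant the Wiberg bond order in the IAO basis, at B3LYP-D3(BJ)/def2-SVP. How far have the two forming bonds come at the transition state? The transition state is early in all six members. On average the two forming bonds stand at 28% of their change in bond order at the transition state of the isopropyl member, and on average the two forming bonds stand at 26% of their change in bond order at the transition state of the 2-thienyl member. On average the two forming bonds stand at 27% of their change in bond order at the transition state of the 4-fluorophenyl member, and on average the two forming bonds stand at 30% of their change in bond order at the transition state of the dimethoxyboryl member. On average the two forming bonds stand at 28% of their change in bond order at the transition state of the 3-pyridyl member, and on average the two forming bonds stand at 27% of their change in bond order at the transition state of the 2-pyridyl member.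

Which of the two new bonds has come further? At the transition state of the 2-thienyl member, C3-C7 is further along than O1-C8. At the transition state of the dimethoxyboryl member, O1-C8 is less advanced than C3-C7. At the transition state of the 2-pyridyl member, C3-C7 is further along than O1-C8.

How evenly do the two change? The structures carry a synchronicity of 0.81 at the transition state of the isopropyl member, a synchronicity of 0.65 at the transition state of the 2-thienyl member and a synchronicity of 0.79 at the transition state of the 4-fluorophenyl member. The other three carry a synchronicity of 0.64 at the transition state of the dimethoxyboryl member, a synchronicity of 0.78 at the transition state of the 3-pyridyl member and a synchronicity of 0.70 at the transition state of the 2-pyridyl member.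

Last come the forming distances themselves, member by member. The optimised structures have C3-C7 at 2.17 Å and O1-C8 at 2.27 Å at the transition state of the isopropyl member, and C3-C7 at 2.14 Å and O1-C8 at 2.43 Å at the transition state of the 2-thienyl member. In the calculation there also stand C3-C7 at 2.18 Å and O1-C8 at 2.29 Å at the transition state of the 4-fluorophenyl member, and C3-C7 at 2.04 Å and O1-C8 at 2.39 Å at the transition state of the dimethoxyboryl member. The two pyridyl rings come with C3-C7 at 2.17 Å and O1-C8 at 2.29 Å at the transition state of the 3-pyridyl member, and C3-C7 at 2.13 Å and O1-C8 at 2.32 Å at the transition state of the 2-pyridyl member.

Does the C3-C7 distance at the transition state go along with the barrier here?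

Among the six members, in seven of the eight pairs that differ in both, the lower barrier in electronic energy above the separated molecules at ωB97M-V/def2-TZVP//B3LYP-D3(BJ)/def2-SVP in the gas phase goes with the shorter C3-C7 distance at the transition state, in the other one with the longer; in four further pairs the barrier differs though that distance does not.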